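`C[C:5]#[N+:1][O-:8].CS[CH:3]=[CH2:9]`

Two new bonds have to be made: C5-C3 forms and O8-C9 forms. I start from `C[C:5]#[N+:1][O-:8]` and `CS[CH:3]=[CH2:9]`. In the one molecule, C5 carries a methyl group and is triply bonded to N1, which bears the positive formal charge. O8 sits on N1 with the negative formal charge. In the other molecule, C3 carries the methylthio group and is doubly bonded to the methylene end C9.

Now I join them. C5 goes to C3. O8 goes to C9. That closes a ring, and I get `CS[C@@H:3]1[C:5](C)=[N:1][O:8][CH2:9]1`. I check the rest of the drawing. C5-N1 drops to a double bond. C3-C9 drops to a single bond. The formal charges on N1 and O8 are gone in the product. At the saddle point the reacting atoms C5, N1, O8, C9 and C3 form a ring of five atoms.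

So much for the structures. What stays open is energy. How high is the climb to this saddle point? How much energy is set free on the way to the product? And how much do both numbers move when the level changes while the geometries stay as they were optimised?

I need a convention at this point: unless something else is named, an energy here is an electronic energy at B3LYP-D3(BJ)/def2-SVP in the gas phase, and a barrier is counted from the separated molecules. At the geometry's own level the calculation gives an 11.7 kcal/mol barrier in electronic energy above the separated molecules at B3LYP-D3(BJ)/def2-SVP in the gas phase. For the whole step it gives a -41.7 kcal/mol reaction energy in electronic energy between the separate, relaxed molecules of the two sides at B3LYP-D3(BJ)/def2-SVP in the gas phase.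

I go through the other levels one by one, each as a single point on those geometries. I begin with the closest name. The calculation gives a 19.1 kcal/mol barrier in electronic energy above the separated molecules at B3LYP/def2-SVP//B3LYP-D3(BJ)/def2-SVP in the gas phase. Set against B3LYP-D3(BJ)/def2-SVP, B3LYP/def2-SVP//B3LYP-D3(BJ)/def2-SVP raises the barrier, counted from the separated molecules, by 7.3 kcal/mol, both in electronic energy in the gas phase. The step as a whole comes out as a -34.7 kcal/mol reaction energy in electronic energy between the separate, relaxed molecules of the two sides at B3LYP/def2-SVP//B3LYP-D3(BJ)/def2-SVP in the gas phase.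

Next name. Here the calculation gives a 16.6 kcal/mol barrier in electronic energy above the separated molecules at M06-2X/def2-SVP//B3LYP-D3(BJ)/def2-SVP in the gas phase. Set against B3LYP-D3(BJ)/def2-SVP, M06-2X/def2-SVP//B3LYP-D3(BJ)/def2-SVP raises the barrier, counted from the separated molecules, by 4.9 kcal/mol, both in electronic energy in the gas phase. Beside it stands a -47.4 kcal/mol reaction energy in electronic energy between the separate, relaxed molecules of the two sides at M06-2X/def2-SVP//B3LYP-D3(BJ)/def2-SVP in the gas phase.

Then the two related names that remain. For the one the calculation gives a 15.8 kcal/mol barrier in electronic energy above the separated molecules at ωB97X-D/def2-SVP//B3LYP-D3(BJ)/def2-SVP in the gas phase. Set against B3LYP-D3(BJ)/def2-SVP, ωB97X-D/def2-SVP//B3LYP-D3(BJ)/def2-SVP raises the barrier, counted from the separated molecules, by 4.1 kcal/mol, both in electronic energy in the gas phase. Its value for the step is a -47.0 kcal/mol reaction energy in electronic energy between the separate, relaxed molecules of the two sides at ωB97X-D/def2-SVP//B3LYP-D3(BJ)/def2-SVP in the gas phase.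

For the other the calculation gives a 13.2 kcal/mol barrier in electronic energy above the separated molecules at ωB97M-V/def2-SVP//B3LYP-D3(BJ)/def2-SVP in the gas phase. With it comes a -51.6 kcal/mol reaction energy in electronic energy between the separate, relaxed molecules of the two sides at ωB97M-V/def2-SVP//B3LYP-D3(BJ)/def2-SVP in the gas phase. Set against B3LYP-D3(BJ)/def2-SVP, ωB97M-V/def2-SVP//B3LYP-D3(BJ)/def2-SVP raises the barrier, counted from the separated molecules, by 1.5 kcal/mol, both in electronic energy in the gas phase.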